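Start with what is drawn. The diene `C[C:2]([CH:8]=[CH2:3])=[CH2:1]` carries one methyl group, on C2, and C2 is bonded to the terminal carbon C1. The other terminal carbon, C3, bears only hydrogens and is joined to C2 through C8. The imine `C/[N:6]=[CH:5]/C1OCCO1` has a methyl group on N6. On C5 it has an acetal, a five-membered ring with two oxygens.

Two bonds form, and there are two ways to pair the ends. The meta pairing makes C1-C5 and C3-N6 and gives `C[C:2]1=[CH:8][CH2:3][N:6](C)[C@H:5](C2OCCO2)[CH2:1]1`. The para pairing makes C3-C5 and C1-N6 and gives `C[C:2]1=[CH:8][CH2:3][C@H:5](C2OCCO2)[N:6](C)[CH2:1]1`. In either case C2-C8 rises to a double bond, while C1-C2, C8-C3 and C5-N6 drop to single bonds. Each pairing can run exo or endo with the same bonds. That gives four paths: the exo meta path, the endo meta path, the exo para path and the endo para path.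

From the structures, the forecaster reasoned that polarity should set the pairing. It expected C5 to be the electron-poor end of the imine. The methyl group on C2 should push electron density toward C1, and C1 should then be the more nucleophilic end of the diene. The forecaster argued that the para pairing would be a mismatch. Both meta paths should therefore lie below both para paths. The forecaster reasoned that the saturated acetal would offer no help in the endo arrangement, and that the nitrogen lone pair would add repulsion. Exo should then lie below endo for each pairing. The forecaster expected that the barriers would rise from exo meta through endo meta and exo para to endo para.

Unless the sentence names something else, read every energy as electronic energy at ωB97M-V/def2-TZVP on geometries from B3LYP-D3(BJ)/def2-SVP in the gas phase and every barrier as measured from the separated molecules. The blind forecast that the barriers would rise in the order the exo meta path, the endo meta path, the exo para path and the endo para path does not hold: in rising order of the barrier in electronic energy above the separated molecules at ωB97M-V/def2-TZVP//B3LYP-D3(BJ)/def2-SVP in the gas phase: the exo meta path, 22.1 kcal/mol, and the exo para path, 22.8 kcal/mol, about the same; the endo meta path, 25.2 kcal/mol, and the endo para path, 26.1 kcal/mol, about the same.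

The series as a whole spans a range of 4.0 kcal/mol between the lowest and the highest value of the barrier in electronic energy above the separated molecules at ωB97M-V/def2-TZVP//B3LYP-D3(BJ)/def2-SVP in the gas phase in the series. Take the two exo paths: the barrier in electronic energy above the separated molecules at ωB97M-V/def2-TZVP//B3LYP-D3(BJ)/def2-SVP in the gas phase of the exo para path and that of the exo meta path lie 0.7 kcal/mol apart, which counts as about the same. The exo meta path and the exo para path lie too close to name a winner. Within the meta pairing, the barrier in electronic energy above the separated molecules at ωB97M-V/def2-TZVP//B3LYP-D3(BJ)/def2-SVP in the gas phase of the endo meta path lies 3.1 kcal/mol above that of the exo meta path. Across both choices, the barrier in electronic energy above the separated molecules at ωB97M-V/def2-TZVP//B3LYP-D3(BJ)/def2-SVP in the gas phase of the endo para path lies 4.0 kcal/mol above that of the exo meta path. For the finished rings, in rising order of the reaction energy in electronic energy between the separate, relaxed molecules of the two sides at ωB97M-V/def2-TZVP//B3LYP-D3(BJ)/def2-SVP in the gas phase: the endo meta path, -35.6 kcal/mol, and the exo meta path, -35.6 kcal/mol, and the endo para path, -35.1 kcal/mol, and the exo para path, -35.1 kcal/mol, about the same.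

What do the four transition states look like? Charges are IAO charges and bond orders are Wiberg bond orders in the IAO basis, at B3LYP-D3(BJ)/def2-SVP. The transition state is early in all four paths. On the exo side, on average the two forming bonds stand at 37% of their change in bond order at the transition state of the exo meta path; on average the two forming bonds stand at 38% of their change in bond order at the transition state of the exo para path. On the endo side, on average the two forming bonds stand at 40% of their change in bond order at the transition state of the endo meta path; on average the two forming bonds stand at 40% of their change in bond order at the transition state of the endo para path.

Now the two new bonds of one path against each other. C3-N6 and C1-C5 are about equally far along at the transition state of the exo meta path, and that path shows a synchronicity of 0.93 at the transition state of the exo meta path. The other three paths come to a synchronicity of 0.93 at the transition state of the exo para path, a synchronicity of 0.92 at the transition state of the endo meta path and a synchronicity of 0.93 at the transition state of the endo para path.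

Next, the two atoms of the imine. On C5 the exo paths show -0.03 e on C5 at the transition state of the exo meta path and -0.04 e on C5 at the transition state of the exo para path. The endo paths show -0.02 e on C5 at the transition state of the endo meta path and -0.02 e on C5 at the transition state of the endo para path. At the nitrogen, in rising order of the charge on N6 at the transition state: the endo meta path, -0.30 e, and the endo para path, -0.30 e, about the same; the exo meta path, -0.26 e, and the exo para path, -0.26 e, about the same.

Does the charge on N6 go along with the barrier here?

Among the four paths, in every pair that differs in both, the lower barrier in electronic energy above the separated molecules at ωB97M-V/def2-TZVP//B3LYP-D3(BJ)/def2-SVP in the gas phase goes with the less negative charge on N6 at the transition state.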